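`[NH:7]([c:2]1cc2c(cc1O[C@@H]1CCOC1)ncnc2N1CCc2ccccc12)[C:3]([CH:5]=[CH2:6])=[O:4]`

Start with the rings. The core is a quinazoline, a benzene ring fused along an edge to a pyrimidine ring. From the pyrimidine carbon beside the fusion, a single bond runs to the ring nitrogen of an indoline, where a second benzene ring shares an edge with a nitrogen ring. On the benzene half of the quinazoline, an ether oxygen leads to a tetrahydrofuran ring. On the neighbouring ring carbon, C2, hangs an acrylamide. Here is the whole molecule, and the same drawing serves for start and finish: `[NH:7]([c:2]1cc2c(cc1O[C@@H]1CCOC1)ncnc2N1CCc2ccccc12)[C:3]([CH:5]=[CH2:6])=[O:4]`.

Now find the moving part. The step is a turn about the carbon-nitrogen bond of an N-aryl amide. Look at the ends of C3-N7. The carbon end holds O4 and the vinyl group C5-C6, and the nitrogen end holds H7 and the aromatic carbon C2. The neural network potential OrbMol v2 provided energies and geometries. The drawing leaves several things open, and you can take them in turn.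

Which group faces O4? C2 and H7 trade places: C2 is on the side of O4 at the outset, H7 at the finish. How do they pass the carbonyl? At the top C2 and H7 straddle the carbonyl plane and lean toward O4. Can you follow this in angles? At the top the dihedral angle O4-C3-N7-H7 comes to 67°; it is about 180° at the outset and about 10° at the finish. Then take the partner angle. The torsion angle O4-C3-N7-C2 moves from about 0° through -63° at the top to about -170°.

What becomes of the axis bond itself? At the top C3-N7 is 1.45 Å; it is 1.37 Å at the outset and 1.38 Å at the finish. And does the nitrogen keep its shape? At the outset the angle sum at N7 is 360°, at the top about 340°, at the finish 360°. Does the aromatic ring simply ride along? N7-C2 turns as well on the way.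

What about the carbonyl? C3-O4 moves from 1.22 Å at the outset to 1.20 Å at the top and to 1.22 Å at the finish. The potential approximates ωB97M-V in def2-TZVPD. Does the link to the vinyl group feel the turn? C3-C5 is 1.49 Å at all three points. And the tilt of that vinyl arm? The tilt about C5-C3, counted from flat, moves from about 0° through about 0° at the top to about 20°.

Now you can ask for the price. Values are gas-phase electronic energy, measured from the starting form. The climb to the top takes a barrier of 17.7 kcal/mol. The path was traced from a single starting conformer. And where does the molecule end up? Counted from the start, the final form is 5.5 kcal/mol higher. From that final form, the molecule faces a barrier of 12.2 kcal/mol for the way back. Only one of the two ways over the top was computed.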